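Student: What happens when these two molecules meet: `FC(F)(F)c1cccc([C:2]#[N+:3][CH2-:8])c1.CN(C)[C:1]#[N:6]>>CN(C)[C:1]1=[N:6][CH2:8][N:3]=[C:2]1c1cccc(C(F)(F)F)c1`?

Tutor: Start with the groups on the reacting atoms. C2 carries a benzene ring bearing a trifluoromethyl group, and N3 links it to C8, a methylene end. N3 has a formal positive charge and C8 a formal negative one. C1 carries a dimethylamino group and is triply bonded to N6. Partner A is `[CH2-:8][N+:3]#[C:2]c1cccc(C(F)(F)F)c1`, which bears C2, N3 and C8, and partner B is `CN(C)[C:1]#[N:6]`, which bears C1 and N6. The step drawn here, read from left to right, is a 1,3-dipolar cycloaddition of a nitrile ylide to a cyano group.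

Now read off what has to change. Two bonds form, C2-C1 and C8-N6. The product holds a five-membered ring. C1-N6 and C2-N3 are each drawn triple on the left and double on the right.

That leaves some open questions. Do the new bonds arise in one stage? How long are they at the saddle point, and how far has each come? On the first of these, the path has a single stage. The optimised saddle point shows lengths of 2.19 Å for C2-C1 and 2.50 Å for C8-N6 at the transition state. For the progress of the bonds, we need a scale: the charges are IAO charges and the bond orders are of Wiberg's kind, in the IAO basis, at B3LYP-D3(BJ)/def2-SVP. On that scale, C2-C1 has made 29% of its change in bond order at the transition state, and C8-N6 has made 18% of its change in bond order. Two of the bonds already present in the partners show C1-N6 with a bond order of 2.49 and C8-N3 with a bond order of 1.57. The two forming bonds have made 24% of their change in bond order on average, and the saddle point is early.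

Which partner gives electrons? Partner A has given up 0.18 e of charge at the transition state, and partner B has taken up 0.18 e of charge at the transition state. Among the frontier orbitals, the gap from the HOMO of partner A to the LUMO of partner B at B3LYP-D3(BJ)/def2-SVP, 6.7 eV, is larger than the gap from the HOMO of partner B to the LUMO of partner A at B3LYP-D3(BJ)/def2-SVP, 4.7 eV.

How high is the barrier? Unless something else is named, barriers are counted from the separated molecules and given in electronic energy, in the gas phase, at ωB97M-V/def2-TZVP//B3LYP-D3(BJ)/def2-SVP. The calculation finds a 7.2 kcal/mol barrier in electronic energy above the separated molecules at ωB97M-V/def2-TZVP//B3LYP-D3(BJ)/def2-SVP in the gas phase.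

What does it cost to bend each partner into shape? The electronic distortion energy of partner A at B3LYP-D3(BJ)/def2-SVP in the gas phase, 11.5 kcal/mol, and that of partner B, 11.8 kcal/mol, are about the same. Between the two bent partners stands an electronic interaction energy of -18.6 kcal/mol between the two distorted partners at the transition state at B3LYP-D3(BJ)/def2-SVP in the gas phase.

And where does the step end? It ends with a reaction energy that comes to -72.5 kcal/mol in electronic energy between the separate, relaxed molecules of the two sides at ωB97M-V/def2-TZVP//B3LYP-D3(BJ)/def2-SVP in the gas phase.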